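Let us put both partners on the whiteboard and read what is drawn. One is `COC(=O)[C:8]#[N+:7][N-:5]C`. Its reacting carbon C8 carries a methyl ester group and is drawn with a triple bond to N7, which bears a formal positive charge. N7 is bonded to N5, which bears a formal negative charge and a methyl group. The other partner is `N#C/[CH:3]=[CH:9]/C#N`, a trans alkene in which C3 and C9 each carry one hydrogen and one cyano group.

The product is `COC(=O)[C:8]1=[N:7][N:5](C)[C@H:9](C#N)[C@H:3]1C#N`, a ring of five atoms as drawn. Two bonds form: C8-C3 is a new bond between the ester-bearing carbon and one alkene carbon, and N5-C9 is a new bond between the methylated nitrogen and the other alkene carbon. Within the ring, C8-N7 drops to a double bond and C3-C9 drops to a single bond. The two cyano groups end up on neighbouring ring carbons, and the ester stays on C8.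

What do we want to know? Where on the path does the transition state lie? How high is it? Where do the two new bonds stand at chosen points between the reactant end and the product end? And does the path have one stage or several?

Two conventions need to be on the board. For the bonds, by bond order is meant the Wiberg bond order in the IAO basis. For the energies, what follows is electronic energy at B3LYP-D3(BJ)/def2-SVP in the gas phase wherever nothing else is named, with each barrier counted from the complex of the two partners.

We start the walk near the reactant end and look at the two gaps that must close, from C8 to C3 and from N5 to C9. In the calculation, at 26% of the stretch of the path in which the bonds change the electronic energy at B3LYP-D3(BJ)/def2-SVP in the gas phase is 4.9 kcal/mol above the complex of the two partners, with C8-C3 at 2.36 Å (bond order 0.20), N5-C9 at 2.47 Å (0.16).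

The next thing to ask is where the top of the profile is. On that, the transition state lies at 32% of the stretch of the path in which the bonds change, and judged by how far the bond changes have come, the transition state is early. At that place the five reacting atoms form a ring of five atoms. For the height, the path's own level yields a barrier in electronic energy above the complex of the two partners at B3LYP-D3(BJ)/def2-SVP in the gas phase that comes to 5.2 kcal/mol. Re-evaluating the energy on the same geometry returns a barrier in electronic energy above the complex of the two partners at ωB97M-V/def2-TZVP//B3LYP-D3(BJ)/def2-SVP in the gas phase that comes to 7.4 kcal/mol.

Now we move beyond the top and keep watching the same two distances and their bond orders, with the energy beside them. Computed there, at 50% of the stretch of the path in which the bonds change the electronic energy at B3LYP-D3(BJ)/def2-SVP in the gas phase is 2.0 kcal/mol above the complex of the two partners, with C8-C3 at 2.05 Å (bond order 0.51), N5-C9 at 2.24 Å (0.38).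

How does each new bond pace itself over the stretch? For the carbon-carbon bond, C8-C3 reaches half of its change at 48% of the stretch of the path in which the bonds change. For the nitrogen-carbon bond, N5-C9 reaches half of its change at 60% of that stretch.

That leaves the question about the number of stages, and here the path runs in one stage.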